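Here is my step, `c1(OC)c(cc(cc1)CC(C)([C@@](OCC(F)(F)F)([O-:4])[NH2+:1]CCC)C)C(NCc1ccc(cc1)C(F)(F)F)=O.[nH:5]1[c:7](=[O:3])cccc1>>c1cc(C(F)(F)F)ccc1CNC(=O)c1c(OC)ccc(CC(C)(C)[C@]([OH:4])(OCC(F)(F)F)[NH:1]CCC)c1.[n:5]1cccc[c:7]1[OH:3]`: how high is its barrier, and how far have the protons moved at the transition state?

The forecaster pictured the pyridone as a bridge between the two charged ends of the adduct. What happens here is a proton relay by way of 2-pyridone which converts a zwitterionic tetrahedral adduct into the neutral form.

Look at the drawing with me. In the substrate, N1 bears H1 and a positive charge, and O4 bears a negative charge, and both of these atoms are attached to one carbon. In the pyridone, H5 sits on N5 and O3 is double-bonded to C7. O4-H5 and H1-O3 form, N1-H1 and N5-H5 break, and O3-C7 becomes single.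

Now the reasoning about energy. The forecaster reasoned that in the gas phase nothing would stabilise the separated charges, so removing them should release a great deal of energy. The forecaster judged the cost of reaching the hydroxypyridine form to be small in comparison. The forecaster expected an early transition state. Zero-point loss in the two transferring modes should lower the barrier further, and the forecaster thought the tighter ring would cost little entropy.

Then the reasoning about geometry. The forecaster argued that the naked alkoxide was the strongest base present, so H5 should move first. N5-H5 should be clearly stretched at the transition state, with H5 standing between N5 and O4. The forecaster reasoned that O3 would gain basicity as N5 lost its proton, and that the new bond from O3 to H1 should be long but within reach.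

Let us put numbers to these thoughts one at a time, beginning with energy. Energies are gas-phase free energy (low modes after Grimme, at 298 K and 1 atm), counted from the path's first minimum; at the reactant end the molecules form a single complex. The neural network potential OrbMol v2 gave structures and energies.

The step as a whole has a reaction energy that comes to -2.6 kcal/mol from the first minimum to the last, with the products together as one complex. The climb itself comes out as a 1.9 kcal/mol barrier. The blind guess of 3.0 kcal/mol for the barrier was 1.1 kcal/mol too high. One conformer and arrangement of the partners was followed, and a lower one may exist.

Now to your second question, how far the protons have moved. Take the two sides of the step as a frame. The reactants show an N1-H1 separation of 1.04 Å at the reactant end and an N5-H5 distance of 1.05 Å at the reactant end of the path. The products show O4-H5 at 0.99 Å at the product end and an H1-O3 distance of 1.00 Å in the path's last minimum.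

Now the picture at the transition state itself. For the proton H5, the transition state shows O4-H5 of length 1.14 Å in the transition structure and an N5-H5 distance of 1.36 Å in the transition structure. The forecast of 1.25 Å for N5-H5 ended up 0.11 Å too short.

A second measure helps here. Bond orders are Wiberg's, computed with GFN2-xTB. The proton H5 has a bond order of 0.52 for O4-H5 at the transition state beside a bond order of 0.35 for N5-H5. The proton H1 has a bond order of 0.65 for N1-H1 beside a bond order of 0.22 for H1-O3. The carbonyl group of the pyridone shows a bond order of 1.38 for O3-C7.

The distances around H1 remain. The computed structure has an N1-H1 distance of 1.12 Å in the transition structure and an H1-O3 distance of 1.44 Å in the transition state. The guess of 1.35 Å for H1-O3 proved 0.09 Å too short. The potential approximates ωB97M-V with def2-TZVPD. To match DFT on similar steps, the energy of the saddle point was lowered by three tenths of a kcal/mol.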